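Student: What happens, bond by bond, when this thiophene nitrile oxide meets this alkyne, and how high is the barrier on the way?

Tutor: Let us begin at the reactant end, with the two molecules as drawn. Here is the whole reaction: `c1csc([C:1]#[N+:9][O-:8])c1.CS[C:3]#[C:4]C>>CS[c:3]1[o:8][n:9][c:1](-c2cccs2)[c:4]1C`. Take the left partner, `c1csc([C:1]#[N+:9][O-:8])c1`. A thiophene ring is attached, through its carbon next to sulfur, to C1. C1 is joined by a triple bond to N9, and N9 by a single bond to O8. N9 carries a formal positive charge and O8 a formal negative one. The other partner is `CS[C:3]#[C:4]C`. C3 and C4 share a triple bond; C3 carries the methylthio group and C4 a methyl group.

Now read the right side of the arrow, `CS[c:3]1[o:8][n:9][c:1](-c2cccs2)[c:4]1C`. The product as drawn holds a new five-membered ring beside the thiophene ring. Going round it you meet O8, N9, C1, C4 and C3, and then O8 again. The thiophene ring stays on C1, the methyl group on C4 and the methylthio group on C3. Two bonds form, C1-C4 and O8-C3. Each of them joins an end of the one partner to an end of the other.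

As drawn, from left to right, this step is a 1,3-dipolar cycloaddition of a nitrile oxide to an alkyne.

That leaves three things open: how high the barrier stands, where the transition state lies on the path, and whether the two new bonds change together or one after the other. A word on conventions comes in here. Unless something else is named, an energy here is an electronic energy at B3LYP-D3(BJ)/def2-SVP in the gas phase and a barrier is counted from the complex of the two partners. By bond order is meant the Wiberg bond order in the IAO basis.

How high is the barrier? In the calculation the climb comes out as a barrier of 19.7 kcal/mol above the complex of the two partners, in electronic energy at B3LYP-D3(BJ)/def2-SVP in the gas phase, and right beside it stands a barrier of 22.3 kcal/mol above the complex of the two partners, in electronic energy at ωB97M-V/def2-TZVP//B3LYP-D3(BJ)/def2-SVP in the gas phase.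

Where does the transition state lie? The transition state comes at 20% of the stretch of the path in which the bonds change. Judged by how far the bond changes have come at the transition state, 18% on average (under 40% early, over 60% late), the transition state is early; the per cent of the stretch says where it lies on the way, which is another measure.

Now turn to the atoms that meet. Watch C1 and C4 on the one hand, O8 and C3 on the other. Once 26% of the stretch of the path in which the bonds change lies behind, the electronic energy at B3LYP-D3(BJ)/def2-SVP in the gas phase has come to 19.2 kcal/mol above the complex of the two partners; C1-C4 measures 2.13 Å (bond order 0.35), O8-C3 measures 2.43 Å (0.20).

Do the two new bonds change together or one after the other? Along the path O8-C3 lags behind C1-C4. The path runs in one stage.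

Stay with C1-C4 and O8-C3 and look at them once more. Once 75% of the stretch of the path in which the bonds change lies behind, the electronic energy at B3LYP-D3(BJ)/def2-SVP in the gas phase has come to 25.6 kcal/mol below the complex of the two partners; C1-C4 measures 1.52 Å (bond order 1.06), O8-C3 measures 1.87 Å (0.70).

At 75% of that stretch the path is not yet at its end: the energy there lies 43.7 kcal/mol above the minimum at the product end of the path. The step as drawn has a reaction energy of -69.3 kcal/mol between the minima at the two ends of the path, in electronic energy at B3LYP-D3(BJ)/def2-SVP in the gas phase.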